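`N#Cc1ccc([C:2]2=[CH:7][CH2:6][CH2:4]2)cc1`

The bonds to be made and broken all lie among four carbons, C2, C7, C6 and C4: `N#Cc1ccc([C:2]2=[CH:7][CH2:6][CH2:4]2)cc1>>N#Cc1ccc([C:2]([CH:7]=[CH2:6])=[CH2:4])cc1`. As drawn, from left to right, this step is an electrocyclic ring opening of a cyclobutene.

What does the reactant hold at these four atoms? They make up its four-membered ring, which runs from C2 to C7, on to C6, on to C4 and back to C2. The ring has one double bond, C2-C7, and three single bonds. C2 carries a benzene ring and no hydrogen. C7 carries one hydrogen. C6 and C4 are methylene carbons with two hydrogens each. The benzene ring bears a cyano group para to C2, five bonds away from the nearest bond of the cyclobutene.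

Which bond breaks? C6-C4 breaks. This is the single bond between the two methylene carbons, and it lies across the ring from the double bond C2-C7. It is the one bond of the step that goes, and no pair of atoms that stood apart in the reactant becomes bonded.

What becomes of the other three ring bonds? All three remain, with a new order as drawn. C7-C2 drops to a single bond. C6-C7 rises to a double bond. C2-C4 rises to a double bond.

What is new in the product? The ring is gone, and `[CH2:6]=[CH:7][C:2](=[CH2:4])c1ccc(C#N)cc1` is a diene with an open chain of four carbons. C4 and C6 are now its two methylene ends, each doubly bonded. C2 bears the benzene ring at the inner position of the chain, and C7, with its one hydrogen, is the inner carbon beside it.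

The geometries come from B3LYP-D3(BJ)/def2-SVP; the barriers, electronic energies in the gas phase, count from the reactant at its lowest located minimum.

This step's barrier reads 37.0 kcal/mol at M06-2X/def2-TZVP and 37.1 kcal/mol at ωB97M-V/def2-TZVP, a move by +0.1 kcal/mol. In its class, 208 steps computed alike, the same change comes to +0.3 kcal/mol in the median and to between 0.0 kcal/mol and +0.9 kcal/mol in eight of ten: this step lies inside that span. A small median move, +0.3 kcal/mol: on a next step of this class computed alike allow for 0.6 kcal/mol around the barrier at M06-2X/def2-TZVP with the median added: so near the sum came to the barrier at ωB97M-V/def2-TZVP in eight of ten or more of these steps. Held against this step: the sum, 37.3 kcal/mol, lies 0.2 kcal/mol from the barrier at ωB97M-V/def2-TZVP, 37.1 kcal/mol: inside the allowance.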